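`CC(C)O[C@@H:4]1[C:5](C)=[CH:3][S:2]1`

On C4 of the four-membered ring sit an isopropoxy group and one hydrogen, on C5 a methyl group, on C3 one hydrogen, and S2 is bonded to both C3 and C4: `CC(C)O[C@@H:4]1[C:5](C)=[CH:3][S:2]1>>CC(C)O/[CH:4]=[C:5](\C)[CH:3]=[S:2]`.

The step drawn here, read from left to right, is a four-electron ring opening of a 2H-thiete.

What changes across the arrow? S2-C4 breaks, C5-C4 rises to a double bond, C3-C5 drops to a single bond, and S2-C3 rises to a double bond. The isopropoxy group stays on C4 and the methyl group stays on C5. The ring is gone, and S2 ends up bonded to C3 alone.

Where do the geometries come from? The saddle point of this step and the minima on both sides were optimised at B3LYP-D3(BJ)/def2-SVP. Every other level in this account is a single point on those geometries.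

How high is the barrier at the level where the geometries were found? What follows is electronic energy at B3LYP-D3(BJ)/def2-SVP in the gas phase wherever nothing else is named, with each barrier counted from the reactant at its lowest located minimum. For this step the calculation finds an 8.8 kcal/mol barrier in electronic energy above the reactant at its lowest located minimum at B3LYP-D3(BJ)/def2-SVP in the gas phase.

What do the single points give for the same saddle point? The first of them yields an 8.3 kcal/mol barrier in electronic energy above the reactant at its lowest located minimum at B3LYP/def2-SVP//B3LYP-D3(BJ)/def2-SVP in the gas phase. Next comes an 11.6 kcal/mol barrier in electronic energy above the reactant at its lowest located minimum at PBE0-D3(BJ)/def2-SVP//B3LYP-D3(BJ)/def2-SVP in the gas phase. The third single point brings a 13.5 kcal/mol barrier in electronic energy above the reactant at its lowest located minimum at M06-2X/6-31G(d)//B3LYP-D3(BJ)/def2-SVP in the gas phase.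

Two single points remain, and they differ in basis set alone. One of the pair gives a 13.3 kcal/mol barrier in electronic energy above the reactant at its lowest located minimum at ωB97X-D/6-311+G(d,p)//B3LYP-D3(BJ)/def2-SVP in the gas phase. The other gives a 13.9 kcal/mol barrier in electronic energy above the reactant at its lowest located minimum at ωB97X-D/def2-TZVP//B3LYP-D3(BJ)/def2-SVP in the gas phase.

How do the two sides of the step compare? Here the open-chain structure `C/C(C=S)=C\OC(C)C` is set against the ring `CC1=CS[C@@H]1OC(C)C`. The starting value is a reaction energy in electronic energy between the separate, relaxed molecules of the two sides at B3LYP-D3(BJ)/def2-SVP in the gas phase that comes to -15.8 kcal/mol. The single points, taken in the same order, begin with a reaction energy in electronic energy between the separate, relaxed molecules of the two sides at B3LYP/def2-SVP//B3LYP-D3(BJ)/def2-SVP in the gas phase that comes to -16.8 kcal/mol. The second has a reaction energy in electronic energy between the separate, relaxed molecules of the two sides at PBE0-D3(BJ)/def2-SVP//B3LYP-D3(BJ)/def2-SVP in the gas phase that comes to -11.7 kcal/mol. The third has a reaction energy in electronic energy between the separate, relaxed molecules of the two sides at M06-2X/6-31G(d)//B3LYP-D3(BJ)/def2-SVP in the gas phase that comes to -12.3 kcal/mol. The pair that remains has a reaction energy in electronic energy between the separate, relaxed molecules of the two sides at ωB97X-D/6-311+G(d,p)//B3LYP-D3(BJ)/def2-SVP in the gas phase that comes to -11.2 kcal/mol and a reaction energy in electronic energy between the separate, relaxed molecules of the two sides at ωB97X-D/def2-TZVP//B3LYP-D3(BJ)/def2-SVP in the gas phase that comes to -10.5 kcal/mol.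

How far does each single point stand from the barrier at the level of the geometries? Taking them one at a time, going from B3LYP-D3(BJ)/def2-SVP to B3LYP/def2-SVP//B3LYP-D3(BJ)/def2-SVP, in electronic energy in the gas phase, moves the barrier, counted from the reactant at its lowest located minimum, by 0.5 kcal/mol, which counts as about the same. For the second single point, going from B3LYP-D3(BJ)/def2-SVP to PBE0-D3(BJ)/def2-SVP//B3LYP-D3(BJ)/def2-SVP, in electronic energy in the gas phase, raises the barrier, counted from the reactant at its lowest located minimum, by 2.8 kcal/mol. For the third, going from B3LYP-D3(BJ)/def2-SVP to M06-2X/6-31G(d)//B3LYP-D3(BJ)/def2-SVP, in electronic energy in the gas phase, raises the barrier, counted from the reactant at its lowest located minimum, by 4.7 kcal/mol. Within the pair, going from B3LYP-D3(BJ)/def2-SVP to ωB97X-D/6-311+G(d,p)//B3LYP-D3(BJ)/def2-SVP, in electronic energy in the gas phase, raises the barrier, counted from the reactant at its lowest located minimum, by 4.5 kcal/mol. The account closes with its other member: going from B3LYP-D3(BJ)/def2-SVP to ωB97X-D/def2-TZVP//B3LYP-D3(BJ)/def2-SVP, in electronic energy in the gas phase, raises the barrier, counted from the reactant at its lowest located minimum, by 5.1 kcal/mol.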